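The bonds to make and break stand in the labels of `Clc1cccc([C:2]#[N+:9][N-:7][C:1]2=[C:5]([CH3:10])CCC2)c1>>Clc1cccc(/[CH:2]=[N:9]/[N:7]=[C:1]2/CCC[C:5]2=[CH2:10])c1`: H10-C2 forms and H10-C10 breaks. The step drawn here, read from left to right, is a [1,6] shift of hydrogen from a methyl group, cis to the dipole on the far carbon of the vinyl group, to the nitrile carbon of an N-vinyl nitrile imine, giving an azine. This shift is one of two rival steps of this nitrile imine, and this calculation does not show it to beat the other, ring closure to a 4H-pyrazole.

What is the molecule on the left? It is neutral overall and carries two formal charges, plus on N9 and minus on N7. C2, the nitrile carbon, bears a meta-chlorophenyl ring and is joined to N9 by a triple bond. N7 is bonded to C1, a member of a five-membered carbon ring, and that ring holds its double bond between C1 and C5. C10 is the methyl carbon on C5, and H10 is one of its three hydrogens.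

What is the molecule on the right? It is an azine with no formal charge, in which the two nitrogens form a chain between C2 and C1. The chlorophenyl ring stays on C2, which now also bears the former H10. C10 keeps two hydrogens and has become a methylene end outside the five-membered ring.

What becomes of the bonds between the two ends of the shift? C10-C5 rises to a double bond. C5-C1 drops to a single bond, and the ring double bond is gone from that position. C1-N7 rises to a double bond. N9-C2, drawn triple on the left, is drawn double on the right. Both formal charges are gone on the product side.

Throughout this class one molecule becomes another; energies, geometries and harmonic frequencies alike come from B3LYP-D3(BJ)/def2-SVP, gas phase; both reaction energies are differences between the reactant and the product, each at its lowest located minimum, product side less reactant side. This step has an electronic reaction energy of -21.5 kcal/mol; with zero-point energy it stands at -20.7 kcal/mol: a correction of +0.8 kcal/mol. Every vibration keeps some energy even at absolute zero, its zero-point energy, and the correction is the change of that energy; no molecule is gained or lost here, so the correction reflects stiffer or softer vibrations, not more or fewer of them. Taking every class together, over 17,607 computed steps in which one molecule becomes another, none larger than 26 non-hydrogen atoms, the median of the corrections is 0.0 kcal/mol and four in five fall between -0.9 kcal/mol and +1.9 kcal/mol; for any such step of a class not counted here the rule by the count of molecules lets the electronic reaction energy stand as the estimate; margin 1.9 kcal/mol. Counting this class alone, 99 steps give a median correction of +0.7 kcal/mol, four in five between +0.3 kcal/mol and +1.0 kcal/mol; the step told here stands inside that range. To estimate the reaction energy with zero-point energy of a further step of this class, add 0.7 kcal/mol to its electronic reaction energy and allow a margin of 0.4 kcal/mol (how far that range reaches from its median: at least four in five of the counted steps stay within that margin); neither margin says how accurate a reaction energy is at this level: each measures the spread of the correction; 0.4 kcal/mol on a median correction of 0.7 kcal/mol: more than half: what the class adds for a further step is the direction of the correction more than a number. This step by the count of molecules: -21.5 kcal/mol unchanged, against -20.7 kcal/mol from the calculation, a gap of 0.8 kcal/mol, inside the count's margin of 1.9 kcal/mol. Worked with the class's median, -21.5 kcal/mol plus 0.7 kcal/mol comes to -20.8 kcal/mol, which lies 0.1 kcal/mol from the computed -20.7 kcal/mol, inside the class's margin of 0.4 kcal/mol; of the two the class's rule lands nearer. B3LYP-D3(BJ)/def2-SVP puts this step's electronic reaction energy too high: on the same geometries ωB97M-V/def2-TZVP gives -29.0 kcal/mol.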